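`Cl[C:5]([CH:6]=[CH2:7])=[CH2:8].O=C1OCC[C:3]1=[CH2:1]`

Ring of the reacting atoms at the saddle point, noted for later: six atoms, C7, C6, C5, C8, C3 and C1, endo, in the step `Cl[C:5]([CH:6]=[CH2:7])=[CH2:8].O=C1OCC[C:3]1=[CH2:1]>>O=C1OCC[C@:3]12[CH2:8][C:5](Cl)=[CH:6][CH2:7][CH2:1]2`. The left side holds the diene `[CH2:7]=[CH:6][C:5](=[CH2:8])Cl`, with chlorine on C5, and `[CH2:1]=[C:3]1CCOC1=O`, a five-membered ring whose C3 carries the methylene carbon C1 outside the ring. Reading across to `O=C1OCC[C@@:3]12[CH2:1][CH2:7][CH:6]=[C:5](Cl)[CH2:8]2`: C7-C1 forms and C8-C3 forms, so two bonds are new. C6-C5 rises to a double bond, while C7-C6, C5-C8 and C1-C3 each drop to a single bond. C3 ends up shared by the original five-membered ring and a new six-membered ring, and the chlorine stays on C5. The step drawn here, read from left to right, is a Diels-Alder reaction.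

The saddle point and the minima on both sides were optimised at B3LYP-D3(BJ)/def2-SVP in the gas phase; every other level in these notes is a single point on those geometries. How high is the barrier at that level, and how much energy separates the two sides? What does each other level give for this same saddle point, and how far does its barrier lie from the first value?

What follows is electronic energy at B3LYP-D3(BJ)/def2-SVP in the gas phase wherever nothing else is named, with each barrier counted from the separated molecules. The step carries a barrier in electronic energy above the separated molecules at B3LYP-D3(BJ)/def2-SVP in the gas phase that comes to 12.4 kcal/mol. Between the two sides lies a reaction energy in electronic energy between the separate, relaxed molecules of the two sides at B3LYP-D3(BJ)/def2-SVP in the gas phase that comes to -46.9 kcal/mol.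

Now the other levels, one name at a time, starting with those that share the basis set of the geometry's own level. Next in line is B3LYP/def2-SVP. It assigns the step a barrier in electronic energy above the separated molecules at B3LYP/def2-SVP//B3LYP-D3(BJ)/def2-SVP in the gas phase that comes to 23.0 kcal/mol. Between the two sides it places a reaction energy in electronic energy between the separate, relaxed molecules of the two sides at B3LYP/def2-SVP//B3LYP-D3(BJ)/def2-SVP in the gas phase that comes to -37.9 kcal/mol. In electronic energy in the gas phase, the change from B3LYP-D3(BJ)/def2-SVP to B3LYP/def2-SVP//B3LYP-D3(BJ)/def2-SVP raises the barrier, counted from the separated molecules, by 10.6 kcal/mol.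

On to ωB97X-D/def2-SVP, which keeps that basis set. Here the step carries a barrier in electronic energy above the separated molecules at ωB97X-D/def2-SVP//B3LYP-D3(BJ)/def2-SVP in the gas phase that comes to 16.8 kcal/mol. The two sides stand apart by a reaction energy in electronic energy between the separate, relaxed molecules of the two sides at ωB97X-D/def2-SVP//B3LYP-D3(BJ)/def2-SVP in the gas phase that comes to -54.7 kcal/mol. In electronic energy in the gas phase, the change from B3LYP-D3(BJ)/def2-SVP to ωB97X-D/def2-SVP//B3LYP-D3(BJ)/def2-SVP raises the barrier, counted from the separated molecules, by 4.4 kcal/mol.

The same name with the other basis set comes next. For this saddle point the calculation yields a barrier in electronic energy above the separated molecules at ωB97X-D/def2-TZVP//B3LYP-D3(BJ)/def2-SVP in the gas phase that comes to 20.1 kcal/mol. The two sides are separated by a reaction energy in electronic energy between the separate, relaxed molecules of the two sides at ωB97X-D/def2-TZVP//B3LYP-D3(BJ)/def2-SVP in the gas phase that comes to -47.4 kcal/mol. In electronic energy in the gas phase, the change from B3LYP-D3(BJ)/def2-SVP to ωB97X-D/def2-TZVP//B3LYP-D3(BJ)/def2-SVP raises the barrier, counted from the separated molecules, by 7.7 kcal/mol.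

That basis set stays for the next name on my list. The step now has a barrier in electronic energy above the separated molecules at ωB97M-V/def2-TZVP//B3LYP-D3(BJ)/def2-SVP in the gas phase that comes to 19.3 kcal/mol. Across the step comes a reaction energy in electronic energy between the separate, relaxed molecules of the two sides at ωB97M-V/def2-TZVP//B3LYP-D3(BJ)/def2-SVP in the gas phase that comes to -48.0 kcal/mol. In electronic energy in the gas phase, the change from B3LYP-D3(BJ)/def2-SVP to ωB97M-V/def2-TZVP//B3LYP-D3(BJ)/def2-SVP raises the barrier, counted from the separated molecules, by 6.9 kcal/mol.

Last on my list is a level with a basis set of its own. The saddle point here carries a barrier in electronic energy above the separated molecules at M06-2X/6-31G(d)//B3LYP-D3(BJ)/def2-SVP in the gas phase that comes to 15.0 kcal/mol. Across the step comes a reaction energy in electronic energy between the separate, relaxed molecules of the two sides at M06-2X/6-31G(d)//B3LYP-D3(BJ)/def2-SVP in the gas phase that comes to -52.7 kcal/mol. In electronic energy in the gas phase, the change from B3LYP-D3(BJ)/def2-SVP to M06-2X/6-31G(d)//B3LYP-D3(BJ)/def2-SVP raises the barrier, counted from the separated molecules, by 2.7 kcal/mol.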